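Let us take this case slowly, and you start with the drawings. In `FC(F)[C:4]#[N+:2][S-:8]` a difluoromethyl group sits on C4. C4 is joined by a triple bond to N2, which bears the positive formal charge, and S8 next to N2 bears the negative one. In `CO/[CH:3]=[CH:9]/C=O` C3 and C9 are the two carbons of the double bond, each with one hydrogen; a methoxy group sits on C3 and a formyl group on C9. What becomes of them? Here is the reaction as drawn: `FC(F)[C:4]#[N+:2][S-:8].CO/[CH:3]=[CH:9]/C=O>>CO[C@@H:3]1[S:8][N:2]=[C:4](C(F)F)[C@H:9]1C=O`. As drawn, from left to right, this step is a 1,3-dipolar cycloaddition of a nitrile sulfide to an alkene.

Read the product side with me. Which atoms find each other? Two bonds form: C4-C9 and S8-C3. The carbon bearing the difluoromethyl group ends up joined to the carbon bearing the formyl group, and sulfur ends up on the carbon bearing the methoxy group. Going round the new ring you meet C3, S8, N2, C4, C9 and then C3 again. C4-N2 drops to a double bond, and C9-C3 drops to a single bond. Each of the three substituents stays on the atom where it started, and C3 and C9 keep their hydrogens. Count the ring in `CO[C@@H]1SN=C(C(F)F)[C@H]1C=O` yourself: it has five members. And the formal charges? The drawn product has none.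

Notice what the drawing leaves open: it shows you where the atoms end up, and it gives you no heights and no sequence. Where on the path does the transition state lie, and how high is it? How many stages does the path run in? And do the two new bonds change together, or one after the other?

Now we walk the path from the reactant end. The level is B3LYP-D3(BJ)/def2-SVP in the gas phase and the energies are given in electronic energy, unless something else is named; a barrier is counted from the complex of the two partners. The bond orders are of Wiberg's kind, in the IAO basis and the charges are IAO charges.

Keep your eye on the two gaps, C4-C9 and S8-C3, and on the energy. At 25% of the stretch of the path in which the bonds change the electronic energy at B3LYP-D3(BJ)/def2-SVP in the gas phase is 9.8 kcal/mol above the complex of the two partners, with C4-C9 at 2.22 Å (bond order 0.24), S8-C3 at 2.91 Å (0.19).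

Where does the transition state lie? The transition state comes at 30% of the stretch of the path in which the bonds change, and judged by how far the bond changes have come, the transition state is early. How high is that saddle point? The calculation gives a barrier of 10.1 kcal/mol in electronic energy above the complex of the two partners at B3LYP-D3(BJ)/def2-SVP in the gas phase. Beside it stands a barrier of 12.1 kcal/mol in electronic energy above the complex of the two partners at ωB97M-V/def2-TZVP//B3LYP-D3(BJ)/def2-SVP in the gas phase.

How many stages are there? The path runs in one stage.

Now to the order of the two new bonds. Where does each of them reach its midpoint? C4-C9 is half changed at 40% of the stretch of the path in which the bonds change. S8-C3 is half changed at 51% of that stretch.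

Now look once more at the two new bonds, with your eye on the energy as well. At 99% of the stretch of the path in which the bonds change the electronic energy at B3LYP-D3(BJ)/def2-SVP in the gas phase is 24.3 kcal/mol below the complex of the two partners, with C4-C9 at 1.53 Å (bond order 0.95), S8-C3 at 2.03 Å (0.85). The point at 99% of that stretch is not the path's end: its energy stands 4.4 kcal/mol above the minimum at the product end of the path. The step has a -28.7 kcal/mol reaction energy in electronic energy between the minima at the two ends of the path at B3LYP-D3(BJ)/def2-SVP in the gas phase. B3LYP-D3(BJ)/def2-SVP puts this step's reaction energy too high: on the same geometries ωB97M-V/def2-TZVP gives -41.0 kcal/mol.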